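How high is the barrier of this step? Before the answer, turn to the drawing with me.

`[Ru:2]<-1([Cl])(<-[C]2N(C(C)=C(N2C)C)C)(=[CH:1]c2ccc(cc2)F)(<-[CH2:4]=[CH:3]1c1nc2n(ncc2c(c1)C(=O)O)Cc1ccncc1)[Cl:5]>>[Ru:2]1([Cl])([C@@H:3](c2cc(c3c(n2)n(Cc2ccncc2)nc3)C(O)=O)[CH2:4][C@@H:1]1c1ccc(cc1)F)(<-[C]1N(C)C(=C(N1C)C)C)[Cl:5]`

Where do the figures come from? Behind both energies and geometries stands a neural network potential, OrbMol v2. A second stage follows that first pass. OrbMol v2 imitates ωB97M-V/def2-TZVPD, and a small network taught at that level on similar steps corrected geometries and energies alike. Which spin state do you work in? All three points were computed with paired spins, as a singlet.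

Now read the metal. What sits on Ru2? The ligands on Ru2 at the start include a tetramethyl imidazolylidene carbene and two chloride ligands. You also find a double bond from Ru2 to C1, and C1 carries a fluorophenyl ring. C3 and C4 are the alkene, held side-on, and C3 bears a fused pair of nitrogen rings with a carboxylic acid and a pyridylmethyl group.

What kind of step is this? The step is a cycloaddition of a bound alkene to a ruthenium-carbon double bond. Which bonds change? In the drawing C1-C4 forms; the side-on hold of the alkene gives way to a bond from C3 to Ru2. You end with a new ring of Ru2, C1, C4 and C3.

The drawing leaves you questions. How far apart are C1 and C4 at the top? At the saddle point C1-C4 is 2.06 Å, in the product form 1.59 Å. What happens to the alkene bond? C3-C4 reads 1.42 Å at the transition state, against 1.36 Å in the reactant form and 1.54 Å in the product form. How does C3 sit on the metal? At the transition state Ru2-C3 is 2.12 Å, in the product form 1.97 Å. Does C4 part from Ru2? Ru2-C4 is 2.27 Å at the transition state and 2.22 Å in the product form. At the end C4 is within reach of Ru2, a contact that is not drawn. And the old carbene bond? At the saddle point Ru2-C1 is 1.86 Å; it is 1.82 Å in the reactant form and 1.96 Å in the product form. How does the ring take shape at the metal? The angle C1-Ru2-C3 passes from 109° in the reactant form to 95° in the transition state and to 84° in the product form. Does the chloride take part? At the saddle point Ru2-Cl5 comes to 2.40 Å; it is 2.38 Å in the reactant form and 2.43 Å in the product form.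

Now the energies. Gas-phase electronic energy is meant, counted from the first minimum. This step carries a 2.4 kcal/mol barrier. The barrier is that of a single starting conformer. Where does it finish? The step ends 2.5 kcal/mol below its start. How far can you trust this? One barrier of the step, forward or back, lies near the method's error. Zero-point energy is left out of the electronic energies.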